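The (trimethylsilyl)methyl member: `C[C:9]#[CH:6].C[Si](C)(C)C[S:4][OH:5]>>C[Si](C)(C)C[S@@:4](/[CH:6]=[CH:9]/C)=[O:5]`. The cyclopentyl member: `C[C:9]#[CH:6].C1CCC([S:4][OH:5])C1>>C/[CH:9]=[CH:6]/[S@:4](C1CCCC1)=[O:5]`. As drawn, from left to right, either reaction is a syn addition of a sulfenic acid to an alkyne over five centres, giving the vinyl sulfoxide.

What stays the same in both: the alkyne and the reacting end of its partner. The alkyne is a terminal one, with a methyl group on C9 and a hydrogen on C6. The partner in each member is a sulfenic acid, with S4 single-bonded to O5 and O5 carrying H5. Two bonds form, C9-H5 and C6-S4, and one breaks, O5-H5. The five centres are S4, O5, H5, C9 and C6. The alkyne's triple bond is drawn as a double bond in the product. The one group that is changed sits directly on S4, an atom that gains a bond. In the (trimethylsilyl)methyl member it is a methylene carbon carrying a silicon with three methyl groups, which puts the silicon two bonds from S4. In the cyclopentyl member it is a five-membered carbon ring, joined to S4 through one ring carbon. Neither group has a bond that forms or breaks. Each product is a vinyl sulfoxide: S4 carries O5, drawn double-bonded, the group it started with and C6, and C6 is double-bonded to C9, which holds the methyl group and the former H5.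

All barriers here are electronic energies from one level, B3LYP-D3(BJ)/def2-SVP; either member's barrier starts from the separated molecules; the geometries come from the gas phase for both media; a gap is called only where it is larger than 1.0 kcal/mol. In the gas phase, the (trimethylsilyl)methyl member has a barrier of 9.6 kcal/mol and the cyclopentyl member one of 11.1 kcal/mol; the gap is 1.5 kcal/mol, and the lower barrier is the (trimethylsilyl)methyl member's. In a conductor-like polarizable continuum model of acetonitrile the barrier is 13.1 kcal/mol for the (trimethylsilyl)methyl member and 14.4 kcal/mol for the cyclopentyl member: the (trimethylsilyl)methyl member has the lower barrier, by 1.3 kcal/mol. From the gas phase to the conductor-like model of acetonitrile the (trimethylsilyl)methyl member's barrier moves by +3.5 kcal/mol and the cyclopentyl member's by +3.3 kcal/mol; with its sign, as the cyclopentyl member's barrier less the (trimethylsilyl)methyl member's, the gap reads +1.5 kcal/mol and then +1.3 kcal/mol: a move of 0.2 kcal/mol. For the 212 pairs counted in this class, which 169 reactions make up, a gap moves by 0.3 kcal/mol in the median where a barrier moves by 2.8 kcal/mol (sizes alone), and by 0.8 kcal/mol or less in eight pairs of ten; 99 of the pairs have a gap that is called in the gas phase: in the conductor-like model of acetonitrile the order is kept in 84 of these, turned round in none and too close to call in 15; this pair is among those counted. When a further pair of the class is taken up, the gap in the conductor-like model of acetonitrile is estimated as the gap in the gas phase, plus or minus 0.8 kcal/mol in eight cases of ten; a single barrier is another matter: its median move, 2.8 kcal/mol, is at least twice the gap's, 0.3 kcal/mol; the 0.8 kcal/mol comes from the spread of the gaps' moves and says nothing of the error of the continuum model. Here the gap moves by 0.2 kcal/mol, which is within the allowance of 0.8 kcal/mol; and the order stands: the lower barrier is the (trimethylsilyl)methyl member's in the gas phase and in the conductor-like model of acetonitrile.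

How often such an estimate holds was counted on some computed cases of the class; for further cases it may hold less often.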